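`Cl/[CH:8]=[CH:5]\[CH:9]=[CH:7]/[CH:4]=[CH2:2]>>Cl[C@@H:8]1[CH2:2][CH:4]=[CH:7][CH:9]=[CH:5]1`

`C[Si](C)(C)/[CH:8]=[CH:5]\[CH:9]=[CH:7]/[CH:4]=[CH2:2]>>C[Si](C)(C)[C@@H:8]1[CH2:2][CH:4]=[CH:7][CH:9]=[CH:5]1`

The two reactions drawn here belong to one class: read from left to right, each is a 6 pi electrocyclic ring closure.

What stays the same in the chloro member and the trimethylsilyl member: an open hexatriene chain of six carbons, running C2, C4, C7, C9, C5, C8, with double bonds drawn at C2-C4, C7-C9 and C5-C8 and single bonds drawn at C4-C7 and C9-C5. C2 is a bare methylene end in both. One new bond forms in each reaction: C2-C8 closes the chain into a ring. As drawn, no bond breaks. Each of C2-C4, C7-C9 and C5-C8 drops to a single bond, and each of C4-C7 and C9-C5 rises to a double bond.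

The one group that changes is the substituent on C8: a chlorine atom in the chloro member, and a trimethylsilyl group, attached through silicon, in the trimethylsilyl member. C8 is the chain end that takes the new bond, which puts the group directly on an atom that gains a bond. Each product is a cyclohexadiene, a six-membered carbocycle with two ring double bonds. In both products C2 is a ring methylene, and C8 is a ring carbon bonded to C2 and C5, still carrying its group and drawn as a stereocentre.

Either member's barrier starts from the reactant at its lowest located minimum; one set of geometries, from B3LYP-D3(BJ)/def2-SVP, serves both levels; all barriers here are electronic energies in the gas phase; two barriers that lie 1.0 kcal/mol or less apart count as too close to call. The chloro member's barrier stands at 34.8 kcal/mol and the trimethylsilyl member's at 27.9 kcal/mol at B3LYP-D3(BJ)/def2-SVP: the two lie 6.9 kcal/mol apart, and the trimethylsilyl member has the lower barrier. At ωB97M-V/def2-TZVP one finds a barrier of 36.7 kcal/mol for the chloro member and of 29.5 kcal/mol for the trimethylsilyl member; between the two lies a gap of 7.2 kcal/mol, the trimethylsilyl member being the lower. The barriers move by +1.9 kcal/mol for the chloro member and by +1.6 kcal/mol for the trimethylsilyl member between B3LYP-D3(BJ)/def2-SVP and ωB97M-V/def2-TZVP; the gap between the two, counted as the trimethylsilyl member's barrier less the chloro member's, changes from -6.9 kcal/mol to -7.2 kcal/mol, by 0.3 kcal/mol. Over 108 counted pairs, made of 88 reactions of this class, the median size of a barrier's move is 2.4 kcal/mol, that of a gap's move 0.7 kcal/mol; 1.4 kcal/mol or less holds for eight of ten gaps; among the 74 pairs with a called gap at B3LYP-D3(BJ)/def2-SVP the order is the same at ωB97M-V/def2-TZVP for 47, the other way round for none and too close to call for 27; this pair is among those counted. Should a further pair of this class come up, carry the gap over from B3LYP-D3(BJ)/def2-SVP to ωB97M-V/def2-TZVP unchanged and allow 1.4 kcal/mol, which covers eight cases of ten; a single barrier is another matter: its median move, 2.4 kcal/mol, is at least twice the gap's, 0.7 kcal/mol; what is counted is how the change of level carries through a pair, not the error of either level. Here the gap moves by 0.3 kcal/mol and so lies within the 1.4 kcal/mol that eight of ten keep; the pair's order holds: the trimethylsilyl member has the lower barrier at B3LYP-D3(BJ)/def2-SVP and at ωB97M-V/def2-TZVP.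

How often such an estimate holds was counted on some computed cases of the class; for further cases it may hold less often.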